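`C[C:9](=[O:7])[CH:1]=[C:10]=[O:8].C[Si](C)(C)[C:6]#[CH:4]>>C[Si](C)(C)[c:6]1[c:10](=[O:8])[cH:1][c:9](C)[o:7][cH:4]1`

`C[C:9](=[O:7])[CH:1]=[C:10]=[O:8].C[C:6]#[CH:4]>>C[c:9]1[o:7][cH:4][c:6](C)[c:10](=[O:8])[cH:1]1`

The pair shown is made of two reactions of a single class: from left to right as drawn, a [4+2] cycloaddition of an alpha-oxoketene with an alkyne to a 4H-pyran-4-one each time.

The single change between the two structures is the group on C6: a trimethylsilyl group in the trimethylsilyl member, a methyl group in the methyl member. On the left-hand side of each reaction stand two separate molecules. One is the alpha-oxoketene, in which C9, double-bonded to O7, is joined through C1 to C10, which is double-bonded to O8. The other is a terminal alkyne, with C4 carrying hydrogen and C6 carrying the changed group. On the right-hand side stands one molecule with a six-membered ring. That ring runs through O7, C4, C6, C10, C1 and C9. Two bonds form in each reaction: O7-C4 and C10-C6. No pair of atoms bonded on the left-hand side is separated on the right-hand side. O7-C9 drops to a single bond, C1-C10 drops to a single bond and C4-C6 drops to a double bond, while C9-C1 rises to a double bond. The changed group is bonded to C6 on both sides, directly on an atom whose bonds change: C6 is one end of the new bond C10-C6, and in the ring it stands between C4 and C10.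

Lower means more negative or less positive, and a lower member is named only where the two differ by more than 1.0 kcal/mol; neither the level nor the medium changes: each number is a reaction energy at B3LYP-D3(BJ)/def2-SVP in the gas phase; reactants and products keep the structures optimised at B3LYP-D3(BJ)/def2-SVP, where their harmonic frequencies are computed as well; one definition serves both members: right-hand side less left-hand side, taken between the separate, relaxed molecules of the two sides; each free energy is that of ideal gases at 1 atm and 298.15 K; where two molecules become one, the free motion of two is traded for vibration in one, and the entropy so lost puts the reaction energy in free energy above the electronic one. The reaction energies in electronic energy are -60.9 kcal/mol (the trimethylsilyl member) and -63.1 kcal/mol (the methyl member): the methyl member is lower in reaction energy by 2.2 kcal/mol. For the reaction energy in free energy the calculation returns -41.1 kcal/mol for the trimethylsilyl member and -44.0 kcal/mol for the methyl member: a difference of 2.9 kcal/mol, and the methyl member lies lower. The difference, the methyl member's reaction energy less the trimethylsilyl member's, is what a formal exchange would cost or give: the methyl member's reaction forwards together with the trimethylsilyl member's backwards. On going from electronic energy to free energy the reaction energy of the trimethylsilyl member shifts by +19.8 kcal/mol, the one of the methyl member by +19.1 kcal/mol; that takes the difference from -2.2 kcal/mol to -2.9 kcal/mol: a change of 0.7 kcal/mol. The count for this class covers 333 pairs built from 229 reactions: the median shift of a reaction energy is 18.8 kcal/mol in size, the median change of a difference 0.5 kcal/mol; eight in ten differences change by 1.1 kcal/mol or less; a lower member is named in electronic energy in 217 pairs; in free energy that member stays lower in 201, gives way in none, and the call is too close in 16; that count includes this pair. For a pair of the class that was not counted, take the difference in free energy to be its value in electronic energy: within 1.1 kcal/mol of that value eight times out of ten; the lower member stays the lower in 201 of 217 pairs that can be ranked; single reaction energies are shifted at least twice as much, 18.8 kcal/mol against 0.5 kcal/mol in the median; the counts compare one setting with the other and give no verdict on the harmonic treatment. Held against that rule, this pair's difference changes by 0.7 kcal/mol, within the rule's 1.1 kcal/mol; the ranking is the same both times: the methyl member lies lower in electronic energy and in free energy.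

How often such an estimate holds was counted on some computed cases of the class; for further cases it may hold less often.

On the same geometries the more reliable ωB97M-V/def2-TZVP gives electronic reaction energies of -52.7 kcal/mol for the trimethylsilyl member and -56.4 kcal/mol for the methyl member.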